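I start with the structures. The cyanomethyl member is `COC(=O)[CH:5]=[N+:7]=[N-:9].C[C:2](C)=[N:4]CC#N>>COC(=O)[C@H:5]1[N:7]=[N:9][N:4](CC#N)[C:2]1(C)C`. The trifluoromethyl member differs in one place, the group on N4: its imine partner is `C[C:2](C)=[N:4]C(F)(F)F`. The other partner, `COC(=O)[CH:5]=[N+:7]=[N-:9]`, stays the same. C5 carries the ester group and one hydrogen. C2 carries two methyl groups. N9 is the end nitrogen of the diazo unit, with a formal negative charge. The group that varies stands directly on N4, an atom that gains a bond. Two new bonds close the ring, C5-C2 and N9-N4. C2-N4 drops to a single bond. C5-N7 drops to a single bond. The product ring holds five atoms: C5, N7, N9, N4, C2.

I have two questions. What does this one change do to the barrier? What differs between the two transition states?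

I settle the energies now: unless something else is named, an energy here is an electronic energy at ωB97M-V/def2-TZVP on geometries from B3LYP-D3(BJ)/def2-SVP in the gas phase, and a barrier is counted from the separated molecules. Going from the trifluoromethyl member to the cyanomethyl member raises the barrier in electronic energy above the separated molecules at ωB97M-V/def2-TZVP//B3LYP-D3(BJ)/def2-SVP in the gas phase by 2.9 kcal/mol, from 20.5 kcal/mol to 23.4 kcal/mol. I look at one more pair of barriers: the barrier in electronic energy above the separated molecules at B3LYP-D3(BJ)/def2-SVP in the gas phase for the trifluoromethyl member, 17.4 kcal/mol, and that for the cyanomethyl member, 17.8 kcal/mol, are about the same.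

On to the transition states. Here, charges are IAO charges and bond orders are Wiberg bond orders in the IAO basis, at B3LYP-D3(BJ)/def2-SVP. The varied group stands on N4. I begin with the new bond N9-N4 and set it beside C5-C2. How does that pair stand in the trifluoromethyl member? At the transition state of the trifluoromethyl member, N9-N4 is less advanced than C5-C2. And in the cyanomethyl member? At the transition state of the cyanomethyl member, N9-N4 is less advanced than C5-C2. How evenly do the two bonds change? The synchronicity at the transition state of the trifluoromethyl member, 0.70, is smaller than that at the transition state of the cyanomethyl member, 0.81. What of the mean share of bond change, and the charges on the two carbons? The two members are about the same in the mean share of their change in bond order that the two forming bonds have made, the charge on C5 and the charge on C2, all at the transition state. Where does each transition state sit along the path? The transition state is central in both members. Where does each step end? The reaction energy in electronic energy between the separate, relaxed molecules of the two sides at ωB97M-V/def2-TZVP//B3LYP-D3(BJ)/def2-SVP in the gas phase for the trifluoromethyl member, -15.8 kcal/mol, is higher than that for the cyanomethyl member, -18.9 kcal/mol.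

I turn to the nitrogens now. N4 carries the group. I read its charge here. The charge on N4 at the transition state of the cyanomethyl member, -0.32 e, is more positive than that at the transition state of the trifluoromethyl member, -0.38 e. N9 is the atom that binds to N4. I read its charge too. The charge on N9 at the transition state of the trifluoromethyl member, 0.05 e, is more positive than that at the transition state of the cyanomethyl member, 0.00 e. Does the charge on N9 go along with the barrier here?

In this pair the lower barrier in electronic energy above the separated molecules at ωB97M-V/def2-TZVP//B3LYP-D3(BJ)/def2-SVP in the gas phase goes with the more positive charge on N9 at the transition state.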